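`C[C:8](=O)[N@H+:6]([O-:4])[C:7]#N`

The bond O4-C7 has to be made and the bond N6-C7 has to be broken in `C[C:8](=O)[N@H+:6]([O-:4])[C:7]#N>>C[C:8](=O)[NH:6][O:4][C:7]#N`. In this step, as in every member of its class, a carbon-oxygen bond forms and a carbon-nitrogen bond breaks; the members are steps that start from one molecule, all from a public data set and recomputed here. For the class it counts which bonds change and which of them share an atom, nothing else in the molecule; no member has more than 10 non-hydrogen atoms. The reactant is an open-chain molecule built around one nitrogen with four substituents. N6 carries a hydrogen, the acetyl group through its carbonyl carbon C8, the oxygen O4, and the cyano group through its carbon C7. As drawn, N6 bears a formal positive charge and O4 a formal negative charge. O4 is terminal, with N6 as its sole neighbour. The four substituents on N6 are all different, and the drawing gives N6 a defined configuration. C8 bears a methyl group and a doubly bonded oxygen beside N6. C7 has a triple bond to its own nitrogen and a single bond to N6. The carbon that changes partner thus stands on a nitrogen bonded directly to the oxygen that receives it. The product is a neutral molecule with no formal charges. Its new bond is O4-C7, which places the cyano group on O4, and N6 now bears three substituents: the hydrogen, the acetyl group and O4. On geometries from B3LYP-D3(BJ)/def2-SVP throughout: electronic energies in the gas phase, with barriers from the minimum at the reactant end of the path. The barrier of this step: 19.9 kcal/mol at M06-2X/def2-TZVP; 19.6 kcal/mol at ωB97M-V/def2-TZVP; the move, -0.3 kcal/mol. Its class, 145 steps computed alike, has a median of -2.1 kcal/mol for that change, with eight of ten from -3.2 kcal/mol to +0.1 kcal/mol: this step lies inside that span. A median move of -2.1 kcal/mol is less than the scatter around it: the allowance counts for more than the median; for a next step of this class computed alike, add the class's median to its barrier at M06-2X/def2-TZVP and allow 2.2 kcal/mol either way for the barrier at ωB97M-V/def2-TZVP: the sum lay that near in eight of ten or more of the steps counted. This step's own barriers, 19.9 kcal/mol at M06-2X/def2-TZVP and 19.6 kcal/mol at ωB97M-V/def2-TZVP, differ by 0.3 kcal/mol; the class's median added gives a sum of 17.8 kcal/mol, 1.8 kcal/mol away: within the allowance; for this one step adding the median widens the miss. The 145 steps counted include this step.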